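I start with the drawing. One member as a whole: `CC(C)[C:4]#[N+:3][O-:2].COC[C:1]#[CH:9]>>COC[c:1]1[c:4](C(C)C)[n:3][o:2][cH:9]1`. On the left stands `CC(C)[C:4]#[N+:3][O-:2]`, a nitrile oxide. Its carbon is C4, its nitrogen N3, its oxygen O2, and an isopropyl group sits on C4. The other molecule is the alkyne `[CH:9]#[C:1]COC`. Its internal carbon C1 carries the methoxymethyl arm. Its terminal carbon C9 carries a hydrogen. I pair the ends: C4 goes to C1, O2 goes to C9. C4-C1 forms and O2-C9 forms, two new bonds. The reacting atoms C4, N3, O2, C9 and C1 make a ring of five atoms, and the product is `COCc1conc1C(C)C`.

The alkyne is the same in all five members. Only the group on C4 changes, and that group sits directly on a reacting atom. The other four partners are `[O-:2][N+:3]#[C:4]c1ccccc1F`, `[O-:2][N+:3]#[C:4]C(F)(F)F`, `[O-:2][N+:3]#[C:4]C1CC1` and `CC[C:4]#[N+:3][O-:2]`. I sort them as drawn. The 2-fluorophenyl member puts a benzene ring on C4, with the fluorine on the ring carbon next to the point of attachment. The trifluoromethyl member puts a carbon with three fluorines on C4. The isopropyl, cyclopropyl and ethyl members put plain carbon and hydrogen there. Of these, isopropyl and cyclopropyl branch at the carbon bound to C4, and ethyl does not.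

Which barrier comes where? The forecaster reasoned that the trifluoromethyl group would lower the unoccupied orbital of the dipole and give the lowest barrier. It thought that the ring and fluorine of the 2-fluorophenyl group would pull that orbital down too and put it second. It reasoned that the alkyl groups would donate mildly and raise the barrier. Ethyl should come next as the least encumbered of them. Cyclopropyl should stand above ethyl as a weak pi-donor that would stabilise the reactant. Isopropyl should stand highest, with its branching pressing the forming C4-C1 bond against the methoxymethyl arm.

Now I need energies. Barriers are counted from the separated molecules; unless something else is named they are given in electronic energy, in the gas phase, at ωB97M-V/def2-TZVP//B3LYP-D3(BJ)/def2-SVP. On the sequence of the five, the blind forecast that the barriers would rise in the order the trifluoromethyl member, the 2-fluorophenyl member, the ethyl member, the cyclopropyl member and the isopropyl member stays open: the calculation does not settle it: in rising order of the barrier in electronic energy above the separated molecules at ωB97M-V/def2-TZVP//B3LYP-D3(BJ)/def2-SVP in the gas phase: the trifluoromethyl member, 12.7 kcal/mol, and the isopropyl member, 13.0 kcal/mol, and the 2-fluorophenyl member, 13.4 kcal/mol, and the cyclopropyl member, 13.7 kcal/mol, and the ethyl member, 13.7 kcal/mol, about the same. The calculation leaves a range of 1.0 kcal/mol between the lowest and the highest value of the barrier in electronic energy above the separated molecules at ωB97M-V/def2-TZVP//B3LYP-D3(BJ)/def2-SVP in the gas phase in the series.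

What else changes from member to member? I take one quantity at a time. The reaction energy comes next. In rising order of the reaction energy in electronic energy between the separate, relaxed molecules of the two sides at ωB97M-V/def2-TZVP//B3LYP-D3(BJ)/def2-SVP in the gas phase: the trifluoromethyl member, -91.3 kcal/mol; the cyclopropyl member, -85.3 kcal/mol, and the 2-fluorophenyl member, -84.8 kcal/mol, and the ethyl member, -84.5 kcal/mol, and the isopropyl member, -84.4 kcal/mol, about the same.

Then the saddle point itself. I want distances, charges and how far each bond has come. By bond order is meant the Wiberg bond order in the IAO basis, by charge the IAO charge, at B3LYP-D3(BJ)/def2-SVP. The transition state is early in all five members.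

I check the two new bonds in the trifluoromethyl member. C4-C1 stands at 21% of its change in bond order at the transition state of the trifluoromethyl member. O2-C9 stands at 16% of its change in bond order. C4-C1 and O2-C9 are about equally far along at the transition state of the trifluoromethyl member. I check the isopropyl member the same way. C4-C1 stands at 22% of its change in bond order at the transition state of the isopropyl member. O2-C9 stands at 19% of its change in bond order. C4-C1 and O2-C9 are about equally far along at the transition state of the isopropyl member.

Now one distance, O2-C9, across the series. The optimised structures have O2-C9 measuring 2.26 Å at the transition state of the isopropyl member, O2-C9 measuring 2.23 Å at the transition state of the 2-fluorophenyl member and O2-C9 measuring 2.39 Å at the transition state of the trifluoromethyl member. The remaining two have O2-C9 measuring 2.30 Å at the transition state of the cyclopropyl member and O2-C9 measuring 2.28 Å at the transition state of the ethyl member.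

Last, the charges. C4 bears the group that varies. It is the next atom to ask about. In rising order of the charge on C4 at the transition state: the trifluoromethyl member, -0.06 e; the cyclopropyl member, 0.02 e, and the 2-fluorophenyl member, 0.03 e, and the isopropyl member, 0.03 e, and the ethyl member, 0.04 e, about the same. O2 sits at the other end of the dipole. There the calculation has -0.31 e on O2 at the transition state of the isopropyl member, -0.29 e on O2 at the transition state of the 2-fluorophenyl member and -0.26 e on O2 at the transition state of the trifluoromethyl member. For the remaining two it has -0.31 e on O2 at the transition state of the cyclopropyl member and -0.32 e on O2 at the transition state of the ethyl member.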